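Four atoms make up the ring of reacting atoms at the saddle point, and the bonds that change lie within it. The reactant `[H]/N=C1\[N-:6][CH2:5][N+:9]1=C` is drawn as a small ring. In it the methylene carbon C5 is bonded to the anionic nitrogen N6 on one side and to the cationic nitrogen N9 on the other, and the carbon that carries the exocyclic imine group joins N6 to N9. N9 also bears an exocyclic methylene group through a double bond. The product `C=[N:9]C(=N)[N:6]=[CH2:5]` is an open chain without formal charges. Reading one structure against the other identifies the events. C5-N9 breaks, which opens the ring. C5-N6 rises to a double bond, so that C5 ends as a terminal methylene group on N6. The negative charge drawn on N6 and the positive charge drawn on N9 both vanish in the same step.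

The saddle point and the minima on both sides of it were optimised at B3LYP-D3(BJ)/def2-SVP in the gas phase. Every other level enters as a single point on those structures. Two questions are open. How high is the barrier to this ring opening? By how much does that number move when the level is changed while the structures are kept?

A convention comes before any energy: unless something else is named, an energy here is an electronic energy at B3LYP-D3(BJ)/def2-SVP in the gas phase, and a barrier is counted from the minimum at the reactant end of the path.

The shifts are taken one level at a time, starting with the dispersion term of the geometry's own level. For this saddle point, at B3LYP-D3(BJ)/def2-SVP, in electronic energy, the D3(BJ) dispersion term moves the barrier, counted from the minimum at the reactant end of the path, by 0.1 kcal/mol, which counts as about the same. The next level in the series changes both functional and basis set: set against B3LYP-D3(BJ)/def2-SVP, M06-2X/def2-TZVP//B3LYP-D3(BJ)/def2-SVP raises the barrier, counted from the minimum at the reactant end of the path, by 3.5 kcal/mol, both in electronic energy in the gas phase. For the remaining level, which uses the same basis set as the one just named, set against B3LYP-D3(BJ)/def2-SVP, ωB97M-V/def2-TZVP//B3LYP-D3(BJ)/def2-SVP raises the barrier, counted from the minimum at the reactant end of the path, by 2.5 kcal/mol, both in electronic energy in the gas phase.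

The barriers themselves come next, in the same order of levels. In full, with the saddle point and the minima on both sides kept as optimised at B3LYP-D3(BJ)/def2-SVP, the barrier in electronic energy above the minimum at the reactant end of the path in the gas phase comes to 8.8 kcal/mol at B3LYP-D3(BJ)/def2-SVP, 8.7 kcal/mol at B3LYP/def2-SVP, 12.3 kcal/mol at M06-2X/def2-TZVP and 11.3 kcal/mol at ωB97M-V/def2-TZVP.

What remains is the energy of the open chain against the ring. At the geometry's own level the calculation gives a reaction energy in electronic energy between the minima at the two ends of the path at B3LYP-D3(BJ)/def2-SVP in the gas phase that comes to -33.1 kcal/mol. Leaving out the dispersion term yields a reaction energy in electronic energy between the minima at the two ends of the path at B3LYP/def2-SVP//B3LYP-D3(BJ)/def2-SVP in the gas phase that comes to -33.0 kcal/mol. The single points of the next level lead to a reaction energy in electronic energy between the minima at the two ends of the path at M06-2X/def2-TZVP//B3LYP-D3(BJ)/def2-SVP in the gas phase that comes to -30.9 kcal/mol. The series closes with a reaction energy in electronic energy between the minima at the two ends of the path at ωB97M-V/def2-TZVP//B3LYP-D3(BJ)/def2-SVP in the gas phase that comes to -31.3 kcal/mol.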